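We begin with what the forecaster can see: the two structures, the bonds that change, and the question asked. It sees no number of the calculation. So let us put the step on the board as it saw it: `COCc1cnc[c:7]([N:4]=[N+:5]=[N-:3])[n:9]1>>COCc1cnc[c:7]2[n:4][n:5][n:3][n:9]12`. The step drawn here, read from left to right, is an azide-tetrazole ring closure. We read the drawing together. C7 of the six-membered ring carries the azide chain through N4, then N5, then the terminal N3, and N9 is the ring nitrogen beside C7. N5 bears a formal plus charge and N3 a formal minus charge. The bond that must form is N9-N3. In the product a five-membered ring shares an edge with the six-membered ring.

What does the forecaster make of this? The forecaster reasoned that the azide would have to rotate with N3 toward N9 and then approach. It thought the cost would lie in bending the azide and in partly localizing the ring electrons. It thought that building a bond between two atoms with lone-pair density would add to the cost. The forecaster expected the methoxymethyl group beside N9 to help the attack marginally. The forecaster argued that the second ring nitrogen would draw density away from N9. It reasoned that this nitrogen would hinder the closure slightly and would favour the open azide. The forecaster concluded that the barrier should be raised but not extreme. It pictured the new bond at the transition state as partly formed and still long. It pictured the azide bond orders as only partway shifted. The forecaster concluded that the transition state would be central.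

Now we turn to the calculation. The path runs in one stage. For the energies, here the level is ωB97M-V/def2-TZVP//B3LYP-D3(BJ)/def2-SVP in the gas phase, energies are told in electronic energy and a barrier is measured from the minimum at the reactant end of the path, save where something else is named. How high is the climb? The calculation gives a barrier of 20.9 kcal/mol in electronic energy above the minimum at the reactant end of the path at ωB97M-V/def2-TZVP//B3LYP-D3(BJ)/def2-SVP in the gas phase. The blind forecast of 22.0 kcal/mol for the barrier in electronic energy above the minimum at the reactant end of the path at ωB97M-V/def2-TZVP//B3LYP-D3(BJ)/def2-SVP in the gas phase lies 1.1 kcal/mol over the calculated value and counts as a hit. Over the step as drawn we note a -3.2 kcal/mol reaction energy in electronic energy between the minima at the two ends of the path at ωB97M-V/def2-TZVP//B3LYP-D3(BJ)/def2-SVP in the gas phase.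

Next, the new bond. We set down N9-N3 measuring 1.35 Å at the product end of the path and N9-N3 measuring 1.95 Å at the transition state. The forecast of 1.98 Å for N9-N3 is 0.03 Å longer than the calculated value and counts as a hit.

Charges and bond orders come now, and by bond order is meant the Wiberg bond order in the IAO basis, by charge the IAO charge, at B3LYP-D3(BJ)/def2-SVP. At the ring nitrogen we compare N9 with a charge of -0.31 e at the reactant end of the path and N9 with a charge of -0.17 e at the transition state. The azide terminus offers N3 with a charge of -0.12 e at the reactant end of the path and N3 with a charge of -0.08 e at the transition state. Along the ring being closed we write down N9-N3 with a bond order of 0.48, C7-N4 with a bond order of 1.21 and N5-N3 with a bond order of 2.07. How far has the new bond come? N9-N3 stands at 39% of its change in bond order. The blind forecast that the transition state would be central does not hold: the transition state is early.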